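`O[C@H:2]([C:6]#[N:4])[CH:5]=[O:8]`

Both reactions share one skeleton and one set of bond changes. A carbon atom, C2, carries a cyano group through C6 and a formyl group through C5, and the formyl hydrogen H5 travels to the nitrile nitrogen N4. In the hydroxy member the step reads `O[C@H:2]([C:6]#[N:4])[CH:5]=[O:8]>>[O+:8]#[C-:5].O[CH:2]=[C:6]=[NH:4]`, and in the methyl member `C[C@H:2]([C:6]#[N:4])[CH:5]=[O:8]>>[O+:8]#[C-:5].C[CH:2]=[C:6]=[NH:4]`. Three bonds change as drawn. N4-H5 forms. C5-H5 breaks. C2-C5 breaks, and carbon monoxide, `[C-:5]#[O+:8]`, departs. The reacting atoms C2, C6, N4, H5 and C5 form a ring of five atoms at the transition state. The remaining fragment is a ketenimine, in which C2-C6 rises to a double bond and C6-N4 drops to a double bond, while in the carbon monoxide C5-O8 rises to a triple bond.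

The one change is the group on C2: a hydroxy group in `[N:4]#[C:6][C@@H:2](O)[CH:5]=[O:8]`, a methyl group in `C[C@H:2]([C:6]#[N:4])[CH:5]=[O:8]`. C2 is itself a reacting atom, one end of the breaking C2-C5 bond and one end of the new cumulated double bond. The varied group is attached directly to an atom that gives up a bond, and it stays on that atom in the products `[NH:4]=[C:6]=[CH:2]O` and `C[CH:2]=[C:6]=[NH:4]`. Which member has the higher barrier, and by how much? How far has each of the three bonds come at the saddle point, and does the group on C2 alter that? Where does each step end in energy?

For the convention, energies are given in electronic energy at ωB97M-V/def2-TZVP//B3LYP-D3(BJ)/def2-SVP in the gas phase, unless something else is named, and a barrier is counted from the minimum at the reactant end of the path. At this level of theory, going from the methyl member to the hydroxy member raises the barrier by 1.6 kcal/mol, from 53.6 kcal/mol to 55.2 kcal/mol.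

The transition states are described through bond orders; bond orders are Wiberg bond orders in the IAO basis, at B3LYP-D3(BJ)/def2-SVP. The group stands on C2. C2-C5 is the bond to ask about at the outset. The calculation gives that C2-C5 has covered 62% of the way to its product bond order at the transition state of the hydroxy member, and that C2-C5 has covered 62% of the way to its product bond order at the transition state of the methyl member. Next comes the hydrogen transfer, which takes place two atoms away from the varied group. In this model, C5-H5 and N4-H5 are about equally far along at the transition state of the hydroxy member, and at the transition state of the methyl member, C5-H5 and N4-H5 are about equally far along. With the two saddle points side by side, the calculation finds that the two members are about the same in the mean share of their change in bond order that the three forming and breaking bonds have made, the share of its change in bond order that N4-H5 has made, the share of its change in bond order that C5-H5 has made, the share of its change in bond order that C2-C5 has made and the synchronicity, all at the transition state. As to the position along the path, at this level the transition state is central in both members.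

What remains is the end of the step, where the group on C2 sits on a doubly bonded carbon of the ketenimine. According to the calculation, the reaction energy in electronic energy between the minima at the two ends of the path at ωB97M-V/def2-TZVP//B3LYP-D3(BJ)/def2-SVP in the gas phase for the hydroxy member, 25.3 kcal/mol, is higher than that for the methyl member, 20.4 kcal/mol. Does the reaction energy go along with the barrier in this pair? In this pair the lower barrier at ωB97M-V/def2-TZVP goes with the lower reaction energy between the minima at the two ends of the path.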